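Given the step `Brc1ccc(-c2cc[n:2][c:8]([N:3]=[N+:7]=[N-:1])c2)cc1>>Brc1ccc(-c2cc[n:2]3[n:1][n:7][n:3][c:8]3c2)cc1`, the forecaster reasoned that the pyridine nitrogen N2 would attack the terminal azide nitrogen N1 with its lone pair. As drawn, from left to right, this step is an azide-tetrazole ring closure. As drawn, N2 and C8 are neighbours in a six-membered pyridine ring. The azide is a chain of three nitrogens: N3 is bound to C8, N7 stands in the middle with a formal positive charge, and N1 stands at the end with a formal negative charge. A phenyl ring sits on the pyridine carbon para to N2, and that phenyl ring carries bromine para to its link with the pyridine. The one new bond drawn is N2-N1, and no bond is drawn as breaking. The product carries a five-membered ring of four nitrogens and one carbon, fused to the six-membered pyridine ring.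

The forecaster thought the azide would have to lie with N1 turned toward N2. It reasoned that the nearly linear chain would have to bend as N7 and N1 curled inward. The forecaster judged that the saddle point should come while the new bond was still fairly long. It expected N2-N1 there to lie roughly midway between the contact distance in the reactant conformer and the final single bond. That position was thought to mark a central transition state. For the barrier, the forecaster reasoned that azide closures on pyridines should be accessible but not fast. The forecaster assumed that the bromophenyl group would make N2 a little less basic and raise the barrier slightly. It also expected an extra penalty from entropic tightening and from the conformational requirement.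

How long is the forming bond at the saddle point? The optimised structures have N2-N1 at 1.35 Å at the product end of the path and N2-N1 at 1.98 Å at the transition state. The forecast of 1.98 Å for N2-N1 came out exactly right, which counts as a hit. Along the path the bonds change in one stage.

What happens to the electrons on the way to the saddle point? By bond order is meant the Wiberg bond order in the IAO basis, by charge the IAO charge, at B3LYP-D3(BJ)/def2-SVP. For the pyridine nitrogen the calculation has -0.32 e on N2 at the reactant end of the path and -0.19 e on N2 at the transition state. The azide terminus carries -0.13 e on N1 at the reactant end of the path and -0.07 e on N1 at the transition state.

How far have the bonds come at that point? The saddle point carries a bond order of 0.45 for N2-N1, a bond order of 1.18 for C8-N3 and a bond order of 2.09 for N7-N1. N2-N1 has made 37% of its change in bond order. The blind forecast that the transition state would be central does not hold: the saddle point is early.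

The energies of the step remain. Energies are given in free energy (harmonic, 1 M) at ωB97M-V/def2-TZVP//B3LYP-D3(BJ)/def2-SVP in the gas phase, unless something else is named, and a barrier is counted from the minimum at the reactant end of the path. Between reactant and product the calculation has a reaction energy of -1.9 kcal/mol in free energy (harmonic, 1 M) between the minima at the two ends of the path at ωB97M-V/def2-TZVP//B3LYP-D3(BJ)/def2-SVP in the gas phase. Two solvents are tried on the climb. Going from the gas phase to the SMD (solvation model based on density) continuum model of toluene at B3LYP-D3(BJ)/def2-SVP, in electronic energy, lowers the barrier, counted from the reactant at its lowest located minimum, by 1.4 kcal/mol. Going from the gas phase to the SMD (solvation model based on density) continuum model of acetonitrile at B3LYP-D3(BJ)/def2-SVP, in electronic energy, lowers the barrier, counted from the reactant at its lowest located minimum, by 2.3 kcal/mol. The height of the climb itself comes from five levels of theory. The barrier in free energy (harmonic, 1 M) above the minimum at the reactant end of the path in the gas phase, always with the saddle point and the minima on both sides as optimised at B3LYP-D3(BJ)/def2-SVP, comes to 21.0 kcal/mol at B3LYP-D3(BJ)/def2-SVP, 18.3 kcal/mol at B3LYP-D3(BJ)/6-31G(d), 24.0 kcal/mol at M06-2X/def2-TZVP, 22.3 kcal/mol at ωB97X-D/def2-SVP and 20.5 kcal/mol at ωB97M-V/def2-TZVP. The blind forecast of 22.0 kcal/mol for the barrier in free energy (harmonic, 1 M) above the minimum at the reactant end of the path at ωB97M-V/def2-TZVP//B3LYP-D3(BJ)/def2-SVP in the gas phase came out 1.5 kcal/mol too high, which counts as a hit.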